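`C=C/[CH:1]=[CH:3]\[CH:4]=[CH:5]/[CH2:2]C(=O)N(C)C>>C=C[CH2:1]/[CH:3]=[CH:4]\[CH:5]=[CH:2]\C(=O)N(C)C`

`C=C/[CH:1]=[CH:3]\[CH:4]=[CH:5]/[CH2:2]c1ccc(F)cc1>>C=C[CH2:1]/[CH:3]=[CH:4]\[CH:5]=[CH:2]\c1ccc(F)cc1`

Taken from left to right as drawn, the one reaction is a [1,5]-sigmatropic hydrogen shift and so is the other.

The dimethylcarbamoyl member and the 4-fluorophenyl member share one open carbon chain: a vinyl end on C1, then C3, C4, C5 and C2 in a row. Left-hand side of each: a triene, with C2 as the saturated carbon at the far end of the chain, carrying H2, a second hydrogen and the group. Right-hand side of each: a vinyl end and a diene, with C1 as the saturated carbon between them, carrying H2 and a second hydrogen. Bonds, once for both reactions: H2-C1 forms and H2-C2 breaks. C2-C5 rises to a double bond. C4-C3 rises to a double bond. C5-C4 drops to a single bond. C3-C1 drops to a single bond. The one thing changed from member to member is the group on C2: a dimethylcarbamoyl group, bound through its carbonyl carbon, in the one, and a 4-fluorophenyl group, bound through a ring carbon, in the other. On the left-hand side and on the right-hand side alike, that group sits directly on C2, an atom whose bonds change.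

Reaction energies are ranked with their signs, the more negative being the lower, and not ranked at 1.0 kcal/mol or less apart; for both members the reaction energy is taken between the reactant and the product, each at its lowest located minimum, right-hand side less left-hand side; what is compared throughout is the electronic reaction energy at B3LYP-D3(BJ)/def2-SVP; reactants and products keep their gas-phase structures, and the solvent model is applied to these in a single-point calculation.

In the gas phase, 3.7 kcal/mol is computed as the reaction energy of the dimethylcarbamoyl member, 0.8 kcal/mol as that of the 4-fluorophenyl member: a difference of 2.9 kcal/mol, and the 4-fluorophenyl member lies lower.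

The dimethylcarbamoyl member has a reaction energy of 3.6 kcal/mol in a conductor-like polarizable continuum model of acetonitrile, the 4-fluorophenyl member one of 0.8 kcal/mol: a difference of 2.8 kcal/mol, and the 4-fluorophenyl member lies lower.

Subtracting the dimethylcarbamoyl member's reaction energy from the 4-fluorophenyl member's gives the energy of a formal exchange: the 4-fluorophenyl member's reaction forwards, the dimethylcarbamoyl member's backwards.

The dimethylcarbamoyl member's reaction energy shifts by -0.1 kcal/mol between the gas phase and the conductor-like model of acetonitrile; the 4-fluorophenyl member's shifts by 0.0 kcal/mol; with its sign, the difference is -2.9 kcal/mol before and -2.8 kcal/mol after the change, 0.1 kcal/mol apart.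

Within the class (146 counted pairs from 105 reactions), by size, reaction energies shift by 0.4 kcal/mol in the median and differences change by 0.3 kcal/mol; eight in ten differences change by no more than 0.7 kcal/mol; a lower member is named in the gas phase in 81 pairs; in the conductor-like model of acetonitrile that member stays lower in 62, gives way in none, and the call is too close in 19; this pair was itself counted.

For a pair of the class that was not counted, estimate the difference in the conductor-like model of acetonitrile by the one in the gas phase; eight times out of ten the two lie within 0.7 kcal/mol; the lower member stays the lower in 62 of 81 pairs that can be ranked; one reaction energy alone shifts by 0.4 kcal/mol in the median, more than the 0.3 kcal/mol of a difference but short of double; whether the continuum model is right in itself, these counts do not say.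

In this pair the difference changes by 0.1 kcal/mol, within the rule's 0.7 kcal/mol; in the gas phase as in the conductor-like model of acetonitrile, the lower reaction energy belongs to the 4-fluorophenyl member.

How often such an estimate holds was counted on some computed cases of the class; for further cases it may hold less often.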